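Notes to self on the oxygen swap in `COC(C)(O)C(C)(C)O`. What the forecaster could see: the two structures, the list of bonds that change, the level and the medium. What it could not see: any energy, any length, any bond order from the calculation.

Start from the drawing, `C[O:2][C:1](C)(O)[C:9](C)(C)[OH:7]>>C[O:2][C:9](C)(C)[C:1](C)(O)[OH:7]`. C1 and C9 are joined to each other. C1 carries a methyl group, a hydroxyl group and the methoxy oxygen O2. C9 carries two methyl groups and the hydroxyl oxygen O7. In the product `C[O:2][C:9](C)(C)[C:1](C)(O)[OH:7]` the two oxygens have changed places. C1-O2 breaks and C9-O7 breaks. C9-O2 forms and C1-O7 forms. The carbon-carbon link stays as drawn, and the reacting atoms C1, O2, C9 and O7 make a ring of four atoms at the transition state.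

Now the forecast. The forecaster pictured both oxygens bridging the two carbons at once in a single motion. It reasoned that nothing acidic or basic assists and that no net charge appears, so the shift should be intrinsically costly. The forecaster argued that two strong carbon-oxygen bonds would be partly broken while the two new ones would be only partly made. It thought the substituents on both carbons and the oxygen lone pairs could ease things somewhat, but it still expected a high barrier. On the energy balance the forecaster judged the two sides to be close in stability, so the saddle point should lie near the midpoint of the change. For O7 it expected the forming contact to C1 and the breaking contact to C9 to have similar lengths, with the breaking one expected to be marginally the shorter.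

On to the computed geometry, taking O7 as the starting atom. In the reactant minimum the bond that has to go shows a C9-O7 distance of 1.44 Å at the reactant end of the path. The optimised saddle point has a C9-O7 distance of 1.96 Å at the transition state. On that length, the forecast of 1.95 Å for C9-O7 was 0.01 Å too short, which counts as a hit. The other contact of O7 comes out as a C1-O7 distance of 2.02 Å. The forecast of 2.00 Å for C1-O7 was 0.02 Å too short, which counts as a hit. For O2 the same structure has a C9-O2 distance of 2.00 Å and a C1-O2 distance of 2.11 Å. The mode that carries the system over the top has a single imaginary frequency of 726i cm-1.

How far has each bond come? A convention for this part: by bond order is meant the Wiberg bond order in the IAO basis, by charge the IAO charge, at B3LYP-D3(BJ)/def2-SVP. For the two breaking bonds, C1-O2 stands at 79% of its change in bond order at the transition state, and C9-O7 stands at 61% of its change in bond order. For the two forming bonds, C1-O7 stands at 28% of its change in bond order, and C9-O2 stands at 34% of its change in bond order. Over the whole set, on average the four forming and breaking bonds stand at 51% of their change in bond order. Regarding where the saddle point sits, the blind forecast that the transition state would be central holds: the saddle point is central. The same analysis yields a synchronicity of 0.74 at the transition state, and the path runs in one stage.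

Last, the energies. Convention to remember when I come back to these notes: energies are given in electronic energy at ωB97M-V/def2-TZVP//B3LYP-D3(BJ)/def2-SVP in the gas phase, unless something else is named, and a barrier is counted from the minimum at the reactant end of the path. Between the two minima the calculation gives a reaction energy in electronic energy between the minima at the two ends of the path at ωB97M-V/def2-TZVP//B3LYP-D3(BJ)/def2-SVP in the gas phase that comes to 0.9 kcal/mol. The climb to the four-atom ring comes out as an 82.5 kcal/mol barrier in electronic energy above the minimum at the reactant end of the path at ωB97M-V/def2-TZVP//B3LYP-D3(BJ)/def2-SVP in the gas phase. Against that value, the blind forecast of 55.0 kcal/mol for the barrier in electronic energy above the minimum at the reactant end of the path at ωB97M-V/def2-TZVP//B3LYP-D3(BJ)/def2-SVP in the gas phase was 27.5 kcal/mol too low.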